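`CC/[N+:2]([O-:1])=[CH:8]/c1ccccc1.C[C:3]#[CH:6]`

Take the ring of five reacting atoms at the saddle point of this step: O1, N2 and C8 from one molecule, C3 and C6 from the other. Here is the step as drawn: `CC/[N+:2]([O-:1])=[CH:8]/c1ccccc1.C[C:3]#[CH:6]>>CC[N:2]1[O:1][C:3](C)=[CH:6][C@H:8]1c1ccccc1`. As drawn, from left to right, this step is a 1,3-dipolar cycloaddition of a nitrone to an alkyne.

What can you read off the structures? On the left, N2 carries the ethyl group and a positive charge, O1 carries a negative charge, and C8 carries the phenyl group and is double-bonded to N2. In the other molecule, C3 carries the methyl group and C6 is the terminal carbon, with a triple bond joining the two. Now look at the right-hand side. Two bonds form: C8-C6 and O1-C3. C8-N2 drops to a single bond. C6-C3 is drawn there as a double bond, and N2, O1, C3, C6 and C8 are closed into a ring.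

Where was this saddle point found? It and the minima on both sides were optimised at B3LYP-D3(BJ)/def2-SVP. Every other level you meet in this case is a single point on those geometries. So what is open? How high is the barrier at each level? What does each of the other levels do to it?

Before any number, one convention: what follows is electronic energy at B3LYP-D3(BJ)/def2-SVP in the gas phase, with each barrier counted from the separated molecules, wherever nothing else is named.

Take the first of the three other levels. Set against B3LYP-D3(BJ)/def2-SVP, B3LYP-D3(BJ)/6-31G(d)//B3LYP-D3(BJ)/def2-SVP moves the barrier, counted from the separated molecules, by 1.0 kcal/mol: the two values count as about the same; both barriers are in electronic energy in the gas phase. And the next one? Set against B3LYP-D3(BJ)/def2-SVP, M06-2X/6-311+G(d,p)//B3LYP-D3(BJ)/def2-SVP raises the barrier, counted from the separated molecules, by 3.9 kcal/mol; both barriers are in electronic energy in the gas phase. That leaves the third. Set against B3LYP-D3(BJ)/def2-SVP, M06-2X/def2-TZVP//B3LYP-D3(BJ)/def2-SVP raises the barrier, counted from the separated molecules, by 5.8 kcal/mol; both barriers are in electronic energy in the gas phase.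

Those were the shifts; now for the barriers themselves, in the same order of levels, with the geometry's own level at the head. On the geometries optimised at B3LYP-D3(BJ)/def2-SVP, the saddle point's and those of the minima on both sides, the barrier in electronic energy above the separated molecules in the gas phase comes to 13.5 kcal/mol at B3LYP-D3(BJ)/def2-SVP, 12.5 kcal/mol at B3LYP-D3(BJ)/6-31G(d), 17.4 kcal/mol at M06-2X/6-311+G(d,p) and 19.3 kcal/mol at M06-2X/def2-TZVP.

What about the energy between the two ends of the step? The calculation arrives at a reaction energy that comes to -43.2 kcal/mol in electronic energy between the separate, relaxed molecules of the two sides at B3LYP-D3(BJ)/def2-SVP in the gas phase. Next stands a reaction energy that comes to -45.4 kcal/mol in electronic energy between the separate, relaxed molecules of the two sides at B3LYP-D3(BJ)/6-31G(d)//B3LYP-D3(BJ)/def2-SVP in the gas phase. The remaining two are a reaction energy that comes to -44.6 kcal/mol in electronic energy between the separate, relaxed molecules of the two sides at M06-2X/6-311+G(d,p)//B3LYP-D3(BJ)/def2-SVP in the gas phase and a reaction energy that comes to -43.2 kcal/mol in electronic energy between the separate, relaxed molecules of the two sides at M06-2X/def2-TZVP//B3LYP-D3(BJ)/def2-SVP in the gas phase.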